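`C[C:9](c1cc(F)cc(F)c1)=[CH2:8].C[C:10](=[O:2])[O:4][OH:6]`

The alkene carbon C9 carries a methyl group and a phenyl ring with fluorines on both meta positions, while its partner C8 is a bare methylene end. In the other reactant, O6 is the terminal peroxide oxygen. It bears H6 and is joined to O4, and O4 sits on C10, which also carries the carbonyl oxygen O2 and a methyl group. The reaction as drawn is `C[C:9](c1cc(F)cc(F)c1)=[CH2:8].C[C:10](=[O:2])[O:4][OH:6]>>C[C@:9]1(c2cc(F)cc(F)c2)[CH2:8][O:6]1.C[C:10]([OH:2])=[O:4]`. As drawn, from left to right, this step is an epoxidation of an alkene by a peracid (the Prilezhaev reaction). In the drawing, C8-O6, C9-O6 and H6-O2 form, while O6-H6 and O6-O4 break. C8-C9 drops to a single bond, O4-C10 rises to a double bond and C10-O2 drops to a single bond.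

From these structures, the forecaster pictured a single concerted transfer of O6 to both alkene carbons with no charged intermediate. The forecaster reasoned that the barrier should depend on how electron-rich the alkene is and how readily the peracid gives up its oxygen. The methyl group and the aryl ring were expected to make the double bond reasonably nucleophilic. The two meta fluorines were expected to pull electron density out of the ring and to make the alkene somewhat less nucleophilic. The forecaster judged the barrier by weighing the one effect against the other. The forecaster reasoned that trading a weak oxygen-oxygen bond and a carbon-carbon pi bond for two strong carbon-oxygen sigma bonds and a strong carbonyl (mistakenly counted, since it only replaces the peracid's own carbonyl) should release much energy. The new ring was expected to give back part of that gain.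

Turning to the energies, the level is ωB97M-V/def2-TZVP//B3LYP-D3(BJ)/def2-SVP in the gas phase, the energies are given in electronic energy and a barrier is counted from the separated molecules, unless something else is named. For the saddle point of this step, the calculation gives a barrier that comes to 24.0 kcal/mol above the separated molecules, in electronic energy at ωB97M-V/def2-TZVP//B3LYP-D3(BJ)/def2-SVP in the gas phase. For that height, the blind forecast of 18.0 kcal/mol for the barrier in electronic energy above the separated molecules at ωB97M-V/def2-TZVP//B3LYP-D3(BJ)/def2-SVP in the gas phase lies 6.0 kcal/mol under the calculated value.

The same saddle point can be quoted in other kinds of energy. Next in the series comes a barrier that comes to 23.8 kcal/mol above the separated molecules, in electronic energy with zero-point energy at ωB97M-V/def2-TZVP//B3LYP-D3(BJ)/def2-SVP in the gas phase. Thermal terms bring a barrier that comes to 23.9 kcal/mol above the separated molecules, in enthalpy at ωB97M-V/def2-TZVP//B3LYP-D3(BJ)/def2-SVP in the gas phase. The free energy of activation is the difference in free energy between the saddle point and the separated molecules, the quantity that rate theory connects to the speed of a step. The harmonic treatment gives a barrier that comes to 35.1 kcal/mol above the separated molecules, in free energy (harmonic, 1 atm) at ωB97M-V/def2-TZVP//B3LYP-D3(BJ)/def2-SVP in the gas phase. A separate treatment of the low modes gives a barrier that comes to 36.6 kcal/mol above the separated molecules, in free energy (low modes after Grimme, 1 atm) at ωB97M-V/def2-TZVP//B3LYP-D3(BJ)/def2-SVP in the gas phase. The change of standard state brings a barrier that comes to 33.2 kcal/mol above the separated molecules, in free energy (harmonic, 1 M) at ωB97M-V/def2-TZVP//B3LYP-D3(BJ)/def2-SVP in the gas phase. With both changes in place, the calculation arrives at a barrier that comes to 34.7 kcal/mol above the separated molecules, in free energy (low modes after Grimme, 1 M) at ωB97M-V/def2-TZVP//B3LYP-D3(BJ)/def2-SVP in the gas phase.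

The geometries can also stay fixed while the level changes. Side by side, the barrier in electronic energy above the separated molecules in the gas phase, always with the saddle point and the minima on both sides as optimised at B3LYP-D3(BJ)/def2-SVP, comes to 11.3 kcal/mol at B3LYP-D3(BJ)/def2-SVP, 9.7 kcal/mol at B3LYP-D3(BJ)/6-31G(d), 25.1 kcal/mol at M06-2X/6-311+G(d,p) and 24.0 kcal/mol at ωB97M-V/def2-TZVP. Set against the level of the geometries, in electronic energy in the gas phase, the change from B3LYP-D3(BJ)/def2-SVP to B3LYP-D3(BJ)/6-31G(d)//B3LYP-D3(BJ)/def2-SVP lowers the barrier, counted from the separated molecules, by 1.6 kcal/mol. Likewise, in electronic energy in the gas phase, the change from B3LYP-D3(BJ)/def2-SVP to M06-2X/6-311+G(d,p)//B3LYP-D3(BJ)/def2-SVP raises the barrier, counted from the separated molecules, by 13.8 kcal/mol.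

The step leads on to the products. The path ends with a reaction energy of -53.4 kcal/mol between the minima at the two ends of the path, in electronic energy at ωB97M-V/def2-TZVP//B3LYP-D3(BJ)/def2-SVP in the gas phase. The optimisation level gives a reaction energy of -53.0 kcal/mol between the minima at the two ends of the path, in electronic energy at B3LYP-D3(BJ)/def2-SVP in the gas phase. The overall balance is a reaction energy of -50.6 kcal/mol between the separate, relaxed molecules of the two sides, in electronic energy at ωB97M-V/def2-TZVP//B3LYP-D3(BJ)/def2-SVP in the gas phase. The blind forecast of -52.0 kcal/mol for the reaction energy in electronic energy between the separate, relaxed molecules of the two sides at ωB97M-V/def2-TZVP//B3LYP-D3(BJ)/def2-SVP in the gas phase lies 1.4 kcal/mol under the calculated value and counts as a hit.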